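You are looking at a six-membered carbon ring tied by a single bond to a fused pair of rings, a five-membered ring sharing an edge with a six-membered ring that holds one nitrogen. Here is the whole molecule: `C1CCC([n:5]2c3ncccc3[n:1][c:8]2-[c:7]2[cH:2]ccc([c:4]2[Cl:3])C)[CH2:6]1`. No bond forms or breaks: this is the passage of two joined aromatic rings through a common plane. The moving part is C8-C7, with C8 in the five-membered ring and C7 in the carbon ring. The origin of both geometries and energies is the neural network potential OrbMol v2.

What sits on and beside that bond? C8 lies between the nitrogens N1 and N5, and C7 lies between C2 and C4. Next to the axis, N5 bears a branched alkyl carbon, N1 is bare, C4 bears a chlorine and C2 bears a hydrogen. That alkyl group is a cyclopentyl ring, and H6 is a hydrogen on a ring carbon next to the one attached to N5. Further out, a methyl group sits on the ring carbon bonded to C4, and the nitrogen of the fused six-membered ring is bonded to the fusion carbon that carries N5.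

The drawing leaves you three questions. Which atoms meet as the rings pass? How tight do those meetings get? What does the whole turn cost? Take the first one now. In the flat form N5 lines up with C2, and N1 with C4. The passage with N5 facing C4 was not computed.

Now walk through the turn you do have, point by point. The twist about C8-C7 passes from about 90° at the outset to 0° at the top and to about 85° at the finish. The torsion N5-C8-C7-C4 is 180° at the top. What happens to the axis itself along the way? At the outset C8-C7 is 1.48 Å, at the top 1.49 Å, at the finish 1.48 Å. The angle C8-C7-C2 stays at 120° throughout.

How tight do the meetings get, then? Look first at the side carrying the cyclopentyl ring. At the top, where N5 meets C2, H6···H2 is down to 1.97 Å. Then look across to the other side of the axis. Where N1 passes C4, N1···Cl3 closes to 2.82 Å at the top.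

Before you read the energies, note where the method comes from. The potential was built to copy ωB97M-V in def2-TZVPD. Next, fix your scale for the last question. Barriers count from the first minimum, as gas-phase electronic energy. The turn takes a climb of 13.1 kcal/mol to the saddle point. The path was traced from one initial conformer. How does the finish compare with the start? The end lies at 0.3 kcal/mol against the start, which counts as level.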